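Start with the drawing: `C/[N:9]=[CH:3]/[C:8](C(F)(F)F)=[N+:5]=[N-:1]>>C[n:9]1[cH:3][c:8](C(F)(F)F)[n:5][n:1]1`. On the left, N9 carries a methyl group and a double bond to C3, C3 carries one hydrogen, and C8 carries the trifluoromethyl group and the diazo unit, with N5 in the middle and N1 at its end. On the right, the open chain has become a five-membered ring of three adjacent nitrogens and two carbons.

The step drawn here, read from left to right, is a ring closure of an alpha-diazoimine to a 1,2,3-triazole.

N9-N1 is the one new bond and it closes the ring, and C3-C8 gains double-bond character while C3-N9 and C8-N5 lose some.

Now what the forecaster made of this. The forecaster reasoned that the lone pair on N9 would point at the diazo group and that the two chain ends could meet with ease. It thought the trifluoromethyl group would make N1 a better acceptor. It also thought the methyl group would make N9 a slightly better donor. Both effects should keep the barrier low. For the energy of the whole step, the forecaster reasoned that the diazo group would be high in energy and that a new sigma bond in the ring would outweigh a partial loss of pi bonding. It expected a large driving force, with the trifluoromethyl group favouring the open form as a modest offset.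

Next question: how high is the climb?

Barriers are counted from the reactant at its lowest located minimum; unless something else is named they are given in electronic energy, in the gas phase, at ωB97M-V/def2-TZVP//B3LYP-D3(BJ)/def2-SVP.

The climb to the saddle point comes to a barrier of 8.6 kcal/mol in electronic energy above the reactant at its lowest located minimum at ωB97M-V/def2-TZVP//B3LYP-D3(BJ)/def2-SVP in the gas phase. The blind forecast of 10.0 kcal/mol for the barrier in electronic energy above the reactant at its lowest located minimum at ωB97M-V/def2-TZVP//B3LYP-D3(BJ)/def2-SVP in the gas phase came out 1.4 kcal/mol too high, which counts as a hit.

Now the other levels on the same structures.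

With the saddle point and the minima on both sides kept as optimised at B3LYP-D3(BJ)/def2-SVP, the barrier in electronic energy above the reactant at its lowest located minimum in the gas phase comes to 6.3 kcal/mol at B3LYP-D3(BJ)/def2-SVP, 10.7 kcal/mol at M06-2X/def2-TZVP, 7.5 kcal/mol at PBE0-D3(BJ)/def2-TZVP, 8.4 kcal/mol at ωB97X-D/6-311+G(d,p) and 8.6 kcal/mol at ωB97M-V/def2-TZVP.

Taking the shifts one at a time, going from B3LYP-D3(BJ)/def2-SVP to PBE0-D3(BJ)/def2-TZVP//B3LYP-D3(BJ)/def2-SVP, in electronic energy in the gas phase, raises the barrier, counted from the reactant at its lowest located minimum, by 1.3 kcal/mol. Next, going from B3LYP-D3(BJ)/def2-SVP to ωB97X-D/6-311+G(d,p)//B3LYP-D3(BJ)/def2-SVP, in electronic energy in the gas phase, raises the barrier, counted from the reactant at its lowest located minimum, by 2.1 kcal/mol. And going from B3LYP-D3(BJ)/def2-SVP to M06-2X/def2-TZVP//B3LYP-D3(BJ)/def2-SVP, in electronic energy in the gas phase, raises the barrier, counted from the reactant at its lowest located minimum, by 4.4 kcal/mol.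

Solvent comes last in these notes.

Going from the gas phase to a conductor-like polarizable continuum model of toluene at B3LYP-D3(BJ)/def2-SVP, in electronic energy, moves the barrier, counted from the reactant at its lowest located minimum, by 0.0 kcal/mol, which counts as about the same. Beside that, going from the gas phase to the SMD (solvation model based on density) continuum model of toluene at B3LYP-D3(BJ)/def2-SVP, in electronic energy, moves the barrier, counted from the reactant at its lowest located minimum, by 0.6 kcal/mol, which counts as about the same. For the polar medium, going from the gas phase to a conductor-like polarizable continuum model of acetonitrile at B3LYP-D3(BJ)/def2-SVP, in electronic energy, moves the barrier, counted from the reactant at its lowest located minimum, by 0.1 kcal/mol, which counts as about the same. Then going from the gas phase to the SMD (solvation model based on density) continuum model of acetonitrile at B3LYP-D3(BJ)/def2-SVP, in electronic energy, moves the barrier, counted from the reactant at its lowest located minimum, by 0.6 kcal/mol, which counts as about the same.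

Where does the step lead? It ends on the ring, with a reaction energy of -27.6 kcal/mol in electronic energy between the minima at the two ends of the path at ωB97M-V/def2-TZVP//B3LYP-D3(BJ)/def2-SVP in the gas phase. Beside it stands a reaction energy of -23.7 kcal/mol in electronic energy between the minima at the two ends of the path at B3LYP-D3(BJ)/def2-SVP in the gas phase. The notes also need a reaction energy of -27.6 kcal/mol in electronic energy between the separate, relaxed molecules of the two sides at ωB97M-V/def2-TZVP//B3LYP-D3(BJ)/def2-SVP in the gas phase. The blind forecast of -30.0 kcal/mol for the reaction energy in electronic energy between the separate, relaxed molecules of the two sides at ωB97M-V/def2-TZVP//B3LYP-D3(BJ)/def2-SVP in the gas phase came out 2.4 kcal/mol too low.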